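`O=C(C(F)(F)F)[C@@H:2]1[CH:4]=[CH:1][CH2:7][O:5][S@:6]1=O`

If one saddle point can be quoted with several barriers, what does "the barrier" of this sultine step mean?

Start with the ring of atoms in which the bonds change: C2, C4, C1, C7, O5 and S6, drawn here as `O=C(C(F)(F)F)[C@@H:2]1[CH:4]=[CH:1][CH2:7][O:5][S@:6]1=O>>O=C(C(F)(F)F)/[CH:2]=[CH:4]\[CH:1]=[CH2:7].O=[S:6]=[O:5]`. As drawn, from left to right, this step is a retro-hetero-Diels-Alder loss of sulfur dioxide from a sultine to a diene. Read the labels across the arrow. C2-S6 breaks and C7-O5 breaks. C2-C4 rises to a double bond, C1-C7 rises to a double bond, O5-S6 rises to a double bond, and C4-C1 drops to a single bond. The open questions are plain ones. How high does the saddle point stand above the sultine? What becomes of that height when the energy is counted another way? And what becomes of it when the same geometries go to another method?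

Barriers are counted from the reactant at its lowest located minimum; unless something else is named they are given in electronic energy, in the gas phase, at ωB97M-V/def2-TZVP//B3LYP-D3(BJ)/def2-SVP. For this step that convention brings a barrier in electronic energy above the reactant at its lowest located minimum at ωB97M-V/def2-TZVP//B3LYP-D3(BJ)/def2-SVP in the gas phase that comes to 23.2 kcal/mol. That number is bare electronic energy. Include zero-point energy and the step carries a barrier in electronic energy with zero-point energy above the reactant at its lowest located minimum at ωB97M-V/def2-TZVP//B3LYP-D3(BJ)/def2-SVP in the gas phase that comes to 21.8 kcal/mol. Counted as enthalpy, the step has a barrier in enthalpy above the reactant at its lowest located minimum at ωB97M-V/def2-TZVP//B3LYP-D3(BJ)/def2-SVP in the gas phase that comes to 21.9 kcal/mol. Counted as free energy, the calculation places a barrier in free energy (harmonic, 1 atm) above the reactant at its lowest located minimum at ωB97M-V/def2-TZVP//B3LYP-D3(BJ)/def2-SVP in the gas phase that comes to 21.4 kcal/mol. Seen from the level of the geometries, going from electronic energy to free energy (harmonic, 1 atm) at B3LYP-D3(BJ)/def2-SVP in the gas phase lowers the barrier, counted from the reactant at its lowest located minimum, by 1.8 kcal/mol.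

The treatment of low modes after Grimme places each vibration's entropy between that of a harmonic oscillator and that of a free rotor, the closer to the rotor the softer the vibration, while zero-point energy and enthalpy stay harmonic. With the low modes handled this way, the step has a barrier in free energy (low modes after Grimme, 1 atm) above the reactant at its lowest located minimum at ωB97M-V/def2-TZVP//B3LYP-D3(BJ)/def2-SVP in the gas phase that comes to 21.5 kcal/mol. Then comes the standard state, where the harmonic treatment gives a barrier in free energy (harmonic, 1 M) above the reactant at its lowest located minimum at ωB97M-V/def2-TZVP//B3LYP-D3(BJ)/def2-SVP in the gas phase that comes to 21.4 kcal/mol. On that standard state, the low modes after Grimme give a barrier in free energy (low modes after Grimme, 1 M) above the reactant at its lowest located minimum at ωB97M-V/def2-TZVP//B3LYP-D3(BJ)/def2-SVP in the gas phase that comes to 21.5 kcal/mol.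

Now keep the geometries and change the method. The barrier in electronic energy above the reactant at its lowest located minimum in the gas phase, always with the saddle point and the minima on both sides as optimised at B3LYP-D3(BJ)/def2-SVP, comes to 16.3 kcal/mol at B3LYP-D3(BJ)/def2-SVP, 12.9 kcal/mol at B3LYP-D3(BJ)/def2-TZVP, 26.7 kcal/mol at M06-2X/6-31G(d), 22.2 kcal/mol at ωB97X-D/def2-TZVP and 23.2 kcal/mol at ωB97M-V/def2-TZVP. Counted against the geometry's own level, in electronic energy in the gas phase, the change from B3LYP-D3(BJ)/def2-SVP to B3LYP-D3(BJ)/def2-TZVP//B3LYP-D3(BJ)/def2-SVP lowers the barrier, counted from the reactant at its lowest located minimum, by 3.4 kcal/mol. In the second comparison, in electronic energy in the gas phase, the change from B3LYP-D3(BJ)/def2-SVP to M06-2X/6-31G(d)//B3LYP-D3(BJ)/def2-SVP raises the barrier, counted from the reactant at its lowest located minimum, by 10.4 kcal/mol. In the third comparison, in electronic energy in the gas phase, the change from B3LYP-D3(BJ)/def2-SVP to ωB97X-D/def2-TZVP//B3LYP-D3(BJ)/def2-SVP raises the barrier, counted from the reactant at its lowest located minimum, by 5.9 kcal/mol.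

The step ends with a 5.4 kcal/mol reaction energy in electronic energy between the minima at the two ends of the path at B3LYP-D3(BJ)/def2-SVP in the gas phase. The path closes with a 3.9 kcal/mol reaction energy in electronic energy between the minima at the two ends of the path at ωB97M-V/def2-TZVP//B3LYP-D3(BJ)/def2-SVP in the gas phase. This step's numbers are for its endo transition state.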